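`C[SiH:3](C)[CH2:2][C:5](c1ccc(Cl)cc1)=[O:7]`

Look at what sits around the reacting atoms. Silicon Si3 carries two methyl groups and a hydrogen, and it is attached to the methylene carbon C2. C2 is joined to the carbonyl carbon C5, which also holds O7 and a para-chlorophenyl ring. The step as drawn is `C[SiH:3](C)[CH2:2][C:5](c1ccc(Cl)cc1)=[O:7]>>C[SiH:3](C)[O:7][C:5](c1ccc(Cl)cc1)=[CH2:2]`. As drawn, from left to right, this step is a 1,3-shift of a silyl group from carbon to oxygen. Si3-O7 forms, Si3-C2 breaks, C2-C5 rises to a double bond and C5-O7 drops to a single bond.

The forecaster pictured silicon bound to C2 and O7 at once at the saddle point. It reasoned that silicon would tolerate that arrangement well. The two methyls and the hydrogen were thought to leave the approach of O7 open. The forecaster judged that the effects of the chlorophenyl ring would roughly cancel. It expected the barrier to depend mainly on the cost of partly breaking Si3-C2. For the overall energy, the forecaster argued that Si3-O7 would be much stronger than Si3-C2. It expected the lost carbon-oxygen double bond to be stronger than the gained carbon-carbon double bond. The forecaster thought the aryl ring would conjugate with the new double bond. It expected a clearly exothermic step.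

For the energies ahead, barriers are counted from the reactant at its lowest located minimum; unless something else is named they are given in electronic energy, in the gas phase, at ωB97M-V/def2-TZVP//B3LYP-D3(BJ)/def2-SVP. The calculation gives a 29.2 kcal/mol barrier in electronic energy above the reactant at its lowest located minimum at ωB97M-V/def2-TZVP//B3LYP-D3(BJ)/def2-SVP in the gas phase. The blind forecast of 27.0 kcal/mol for the barrier in electronic energy above the reactant at its lowest located minimum at ωB97M-V/def2-TZVP//B3LYP-D3(BJ)/def2-SVP in the gas phase lies 2.2 kcal/mol under the calculated value.

Now the other kinds of energy. Next comes a 28.2 kcal/mol barrier in electronic energy with zero-point energy above the reactant at its lowest located minimum at ωB97M-V/def2-TZVP//B3LYP-D3(BJ)/def2-SVP in the gas phase. Enthalpy gives a 27.9 kcal/mol barrier in enthalpy above the reactant at its lowest located minimum at ωB97M-V/def2-TZVP//B3LYP-D3(BJ)/def2-SVP in the gas phase. Going from electronic energy to enthalpy at B3LYP-D3(BJ)/def2-SVP in the gas phase lowers the barrier, counted from the reactant at its lowest located minimum, by 1.3 kcal/mol. The harmonic treatment yields a 29.2 kcal/mol barrier in free energy (harmonic, 1 atm) above the reactant at its lowest located minimum at ωB97M-V/def2-TZVP//B3LYP-D3(BJ)/def2-SVP in the gas phase. Going from electronic energy to free energy (harmonic, 1 atm) at B3LYP-D3(BJ)/def2-SVP in the gas phase moves the barrier, counted from the reactant at its lowest located minimum, by 0.0 kcal/mol, which counts as about the same. Treating the low modes after Grimme yields a 28.8 kcal/mol barrier in free energy (low modes after Grimme, 1 atm) above the reactant at its lowest located minimum at ωB97M-V/def2-TZVP//B3LYP-D3(BJ)/def2-SVP in the gas phase. Going from electronic energy to free energy (low modes after Grimme, 1 atm) at B3LYP-D3(BJ)/def2-SVP in the gas phase moves the barrier, counted from the reactant at its lowest located minimum, by 0.4 kcal/mol, which counts as about the same.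

The standard state of a dissolved species is the agreed concentration at which its free energy is quoted. The molar choice, with harmonic modes, puts the climb at a 29.2 kcal/mol barrier in free energy (harmonic, 1 M) above the reactant at its lowest located minimum at ωB97M-V/def2-TZVP//B3LYP-D3(BJ)/def2-SVP in the gas phase. Grimme's low modes on the molar choice give a 28.8 kcal/mol barrier in free energy (low modes after Grimme, 1 M) above the reactant at its lowest located minimum at ωB97M-V/def2-TZVP//B3LYP-D3(BJ)/def2-SVP in the gas phase.

The count can also begin elsewhere, at the minimum that the path itself starts from. From there the climb is a 27.4 kcal/mol barrier in electronic energy above the minimum at the reactant end of the path at ωB97M-V/def2-TZVP//B3LYP-D3(BJ)/def2-SVP in the gas phase.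

Last comes where the step leads. The path ends with a -9.8 kcal/mol reaction energy in electronic energy between the minima at the two ends of the path at ωB97M-V/def2-TZVP//B3LYP-D3(BJ)/def2-SVP in the gas phase. The geometry method gives a -7.2 kcal/mol reaction energy in electronic energy between the minima at the two ends of the path at B3LYP-D3(BJ)/def2-SVP in the gas phase. The relaxed molecules show a -8.4 kcal/mol reaction energy in electronic energy between the separate, relaxed molecules of the two sides at ωB97M-V/def2-TZVP//B3LYP-D3(BJ)/def2-SVP in the gas phase. The blind forecast of -17.0 kcal/mol for the reaction energy in electronic energy between the separate, relaxed molecules of the two sides at ωB97M-V/def2-TZVP//B3LYP-D3(BJ)/def2-SVP in the gas phase lies 8.6 kcal/mol under the calculated value.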